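How close can a forecast made from the structures alone come for the step `CC(C)O[C:4](=[O:2])[N:5](C)[SiH3:6]>>CC(C)O/[C:4]([O:2][SiH3:6])=[N:5]\C`?

Begin with what the forecaster had in front of it. It saw the two structures, the bonds that change, the level and the medium, and it saw no number from the calculation. Let us read the drawing the same way. On the left, C4 carries a double bond to O2, an isopropoxy group and N5, and N5 carries a methyl group and the silyl group with Si6. On the right, Si6 sits on O2 and N5 is double-bonded to C4. Si6-O2 forms, Si6-N5 breaks, N5-C4 rises to a double bond and C4-O2 drops to a single bond.

As drawn, from left to right, this step is a 1,3-shift of a silyl group from nitrogen to oxygen.

Now follow the forecaster's reasoning. The forecaster pictured silicon between nitrogen and oxygen at the transition state, in a pentacoordinate-like arrangement closing a ring through Si6, N5, C4 and O2. It reasoned that silicon would tolerate such a geometry. It expected the carbamate frame to hold O2 close to silicon, so that no large reorganization would be needed. It argued that the isopropoxy group on C4 should make O2 a reasonable nucleophile toward silicon. The forecaster judged that the ring and the pentacoordinate silicon would set the cost of the step, and it put a figure on the barrier from those two costs. The forecaster reasoned that silicon should bind oxygen somewhat more strongly, while it thought that the amide character of the left side should favour the nitrogen form. The two forms should then lie close in energy, and the transition state should be central. The forecaster expected the silicon-nitrogen bond to be stretched beyond its normal length and the silicon-oxygen bond to be partially formed, in a near-symmetric geometry.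

Now we can open the calculation, and the climb comes at the start. Energies are given in electronic energy at ωB97M-V/def2-TZVP//B3LYP-D3(BJ)/def2-SVP in the gas phase, unless something else is named, and a barrier is counted from the minimum at the reactant end of the path. The calculation gives a barrier in electronic energy above the minimum at the reactant end of the path at ωB97M-V/def2-TZVP//B3LYP-D3(BJ)/def2-SVP in the gas phase that comes to 16.9 kcal/mol. The blind forecast of 23.0 kcal/mol for the barrier in electronic energy above the minimum at the reactant end of the path at ωB97M-V/def2-TZVP//B3LYP-D3(BJ)/def2-SVP in the gas phase came out 6.1 kcal/mol too high.

The step as a whole comes with a reaction energy in electronic energy between the minima at the two ends of the path at ωB97M-V/def2-TZVP//B3LYP-D3(BJ)/def2-SVP in the gas phase that comes to 11.7 kcal/mol. At this level the two forms lie further apart in energy than the forecaster expected, with the nitrogen form the lower.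

Next, look at the atoms around silicon. The path opens with Si6-N5 measuring 1.78 Å at the reactant end of the path, and the saddle point has Si6-N5 measuring 2.02 Å at the transition state. The forecast of 2.05 Å for Si6-N5 came out 0.03 Å too long, which counts as a hit.

On the oxygen side, the optimised saddle point has Si6-O2 measuring 1.92 Å. The forecast of 1.95 Å for Si6-O2 came out 0.03 Å too long, which counts as a hit. The path closes with Si6-O2 measuring 1.72 Å at the product end of the path.

To see how far the electrons have gone, we need two more measures. Charges are IAO charges and bond orders are Wiberg bond orders in the IAO basis, at B3LYP-D3(BJ)/def2-SVP. The reacting atoms begin with a charge of 0.76 e on Si6 at the reactant end of the path, a charge of -0.45 e on N5 and a charge of -0.52 e on O2. The saddle point carries a charge of 0.80 e on Si6 at the transition state, a charge of -0.39 e on N5 and a charge of -0.56 e on O2.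

For the bonds to silicon, the same structure has Si6-O2 with a bond order of 0.45 and Si6-N5 with a bond order of 0.45. Inside the carbamate unit it has N5-C4 with a bond order of 1.47 and C4-O2 with a bond order of 1.23.

Measured as progress, Si6-O2 has made 61% of its change in bond order, and Si6-N5 has made 49% of its change in bond order. The two forming and breaking bonds have made 55% of their change in bond order on average, and the step has a synchronicity of 0.89 at the transition state. Along the path the bonds change in one stage.

That leaves the position of the saddle point on the path. The blind forecast that the transition state would be central holds: the transition state is central.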